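`CC(C)(C)[N:3]=[N+:7]=[N-:4].C[C:9]#[C:5]Br>>CC(C)(C)[n:3]1[n:7][n:4][c:9](C)[c:5]1Br`

`Fc1ccc([N:3]=[N+:7]=[N-:4])cc1.C[C:9]#[C:5]Br>>C[c:9]1[n:4][n:7][n:3](-c2ccc(F)cc2)[c:5]1Br`

Each of the two reactions drawn here, read from left to right, is a 1,3-dipolar cycloaddition of an azide to an alkyne.

The tert-butyl member and the 4-fluorophenyl member differ in one group, the substituent on N3 of the azide. In the tert-butyl member, N3 is bonded to the quaternary carbon of a tert-butyl group; in the 4-fluorophenyl member, it is bonded to a carbon of a benzene ring that carries fluorine at the para position. The azide in each member is a chain of three nitrogen atoms, N3, N7 and N4, drawn with a formal positive charge on the central N7 and a formal negative charge on the terminal N4. The alkyne is the same in both members: its triple bond joins C9, which bears a methyl group, to C5, which bears bromine. In each reaction, two bonds form, N3-C5 and N4-C9, and none breaks. The changed group therefore sits directly on a reacting atom, one that gains a bond. Each product is a triazole, a ring of five atoms in the sequence N3, N7, N4, C9, C5, with methyl on C9, bromine on C5, and the tert-butyl or 4-fluorophenyl group on N3.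

No lower barrier is named where the two lie within 1.0 kcal/mol; a barrier means, for both members, the height above the separated molecules; the kind of energy and the level stay the same throughout: electronic energy, at B3LYP-D3(BJ)/def2-SVP; one set of geometries, from the gas phase, serves both media.

In the gas phase one finds a barrier of 16.3 kcal/mol for the tert-butyl member and of 15.3 kcal/mol for the 4-fluorophenyl member; the gap, 1.0 kcal/mol, is too close to call.

In a conductor-like polarizable continuum model of toluene, the tert-butyl member has a barrier of 17.5 kcal/mol and the 4-fluorophenyl member one of 16.3 kcal/mol, a gap of 1.2 kcal/mol with the 4-fluorophenyl member as the lower.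

The tert-butyl member's barrier moves by +1.2 kcal/mol from the gas phase to the conductor-like model of toluene, the 4-fluorophenyl member's by +1.0 kcal/mol; taken as the 4-fluorophenyl member's barrier less the tert-butyl member's, the gap is -1.0 kcal/mol in the gas phase and -1.2 kcal/mol in the conductor-like model of toluene, a move of 0.2 kcal/mol.

Over 420 counted pairs, made of 327 reactions of this class, barriers move by 1.2 kcal/mol in the median, gaps by 0.2 kcal/mol, each taken without its sign; in eight of ten pairs the gap moves by 0.5 kcal/mol at most; 226 of the pairs have a gap that is called in the gas phase: in the conductor-like model of toluene the order is kept in 201 of these, turned round in none and too close to call in 25; this pair is one of those counted.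

Turning to a further pair of the class, the gap in the conductor-like model of toluene is estimated as the gap in the gas phase, plus or minus 0.5 kcal/mol in eight cases of ten; a barrier by itself moves by 1.2 kcal/mol in the median, at least twice as far as a gap (0.2 kcal/mol); none of these numbers says how accurate the continuum model is.

For this pair the gap's move is 0.2 kcal/mol: within the 0.5 kcal/mol of eight in ten; in the gas phase the two are too close to call; in the conductor-like model of toluene the 4-fluorophenyl member has the lower barrier.

How often such an estimate holds was counted on some computed cases of the class; for further cases it may hold less often.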